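Exam question: how high is the barrier of the step below at each level of theory, and how far does each barrier stand from the one at the level where the geometries were optimised?

Answer: the structures come first, and the step as drawn is `Cl[C:11]1=[CH:7][CH2:13][CH2:8][CH:12]=[CH:4]1.CN1C(=O)[CH:1]=[CH:6]C1=O>>Cl[c:11]1[cH:7][cH:13][cH:8][cH:12][cH:4]1.CN1C(=O)[CH2:1][CH2:6]C1=O`. The left-hand molecule is a six-membered ring with a chlorine on C11. Its two ring double bonds join C11 to C7 and C12 to C4. Between them stand C13 and C8, the carbons that carry H13 and H8, with C13 next to C7 and C8 next to C12. The right-hand molecule is a five-membered ring with a methyl group on its nitrogen. Its carbons C1 and C6 share a double bond, and each has a carbonyl group beside it.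

The step drawn here, read from left to right, is a transfer of two hydrogens from a dihydroarene to an alkene, drawn as one step.

Reading the drawing, H13-C13 and C8-H8 break while H13-C1 and H8-C6 form, and C1-C6 drops to a single bond. The saddle point and the minima on both sides were optimised at B3LYP-D3(BJ)/def2-SVP, and every other level is a single point on those geometries. Two questions stay open. How high does the saddle point stand above the separated molecules at each level? And how far does each single point lie from the level of the geometries?

For the energies, unless something else is named, an energy here is an electronic energy at B3LYP-D3(BJ)/def2-SVP in the gas phase, and a barrier is counted from the separated molecules. The starting value for this step is a barrier of 14.5 kcal/mol in electronic energy above the separated molecules at B3LYP-D3(BJ)/def2-SVP in the gas phase. The first single point brings a barrier of 11.5 kcal/mol in electronic energy above the separated molecules at PBE0-D3(BJ)/def2-SVP//B3LYP-D3(BJ)/def2-SVP in the gas phase. Next comes a barrier of 16.0 kcal/mol in electronic energy above the separated molecules at PBE0-D3(BJ)/def2-TZVP//B3LYP-D3(BJ)/def2-SVP in the gas phase. The third single point brings a barrier of 19.2 kcal/mol in electronic energy above the separated molecules at ωB97X-D/def2-SVP//B3LYP-D3(BJ)/def2-SVP in the gas phase. The fourth brings a barrier of 23.7 kcal/mol in electronic energy above the separated molecules at M06-2X/6-31G(d)//B3LYP-D3(BJ)/def2-SVP in the gas phase.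

Now the two ends of the step, taken in the same sequence. The step has a -42.3 kcal/mol reaction energy in electronic energy between the separate, relaxed molecules of the two sides at B3LYP-D3(BJ)/def2-SVP in the gas phase. The first single point gives a -43.4 kcal/mol reaction energy in electronic energy between the separate, relaxed molecules of the two sides at PBE0-D3(BJ)/def2-SVP//B3LYP-D3(BJ)/def2-SVP in the gas phase. The second gives a -42.7 kcal/mol reaction energy in electronic energy between the separate, relaxed molecules of the two sides at PBE0-D3(BJ)/def2-TZVP//B3LYP-D3(BJ)/def2-SVP in the gas phase. The third gives a -42.8 kcal/mol reaction energy in electronic energy between the separate, relaxed molecules of the two sides at ωB97X-D/def2-SVP//B3LYP-D3(BJ)/def2-SVP in the gas phase. The fourth gives a -42.4 kcal/mol reaction energy in electronic energy between the separate, relaxed molecules of the two sides at M06-2X/6-31G(d)//B3LYP-D3(BJ)/def2-SVP in the gas phase.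

That leaves the second half of the exam question, the distance of each barrier from the one at the level of the geometries. For the first single point, going from B3LYP-D3(BJ)/def2-SVP to PBE0-D3(BJ)/def2-SVP//B3LYP-D3(BJ)/def2-SVP, in electronic energy in the gas phase, lowers the barrier, counted from the separated molecules, by 3.0 kcal/mol. Next in line, going from B3LYP-D3(BJ)/def2-SVP to PBE0-D3(BJ)/def2-TZVP//B3LYP-D3(BJ)/def2-SVP, in electronic energy in the gas phase, raises the barrier, counted from the separated molecules, by 1.5 kcal/mol. Turning to the third single point, going from B3LYP-D3(BJ)/def2-SVP to ωB97X-D/def2-SVP//B3LYP-D3(BJ)/def2-SVP, in electronic energy in the gas phase, raises the barrier, counted from the separated molecules, by 4.7 kcal/mol. For the fourth, going from B3LYP-D3(BJ)/def2-SVP to M06-2X/6-31G(d)//B3LYP-D3(BJ)/def2-SVP, in electronic energy in the gas phase, raises the barrier, counted from the separated molecules, by 9.2 kcal/mol. Outside that comparison, ωB97M-V/def2-TZVP, which benchmarks usually find more accurate, gives this step a barrier of 26.6 kcal/mol on the same geometries.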